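Exam question: which bonds change in `CC(=O)c1ccc([C:1]2=[C:4](C)[C:6](=[O:10])[C:7](=[O:2])[O:3]2)cc1>>CC(=O)c1ccc([C:1]([C:4](C)=[C:6]=[O:10])=[O:3])cc1.[C-:7]#[O+:2]`, and how high is the barrier of this step?

Two bonds have to break, O3-C7 and C7-C6, and no pair of atoms that starts unbonded ends up bonded, so nothing has to be made from scratch; every other change is a change of bond order between atoms that stay joined. Both breaking bonds end at C7, so C7 is cut from the ring on both sides and leaves with O2 as carbon monoxide, `[C-]#[O+]`.

The reactant `CC(=O)c1ccc([C:1]2=[C:4](C)[C:6](=[O:10])[C:7](=[O:2])[O:3]2)cc1` is a five-membered ring of C1, C4, C6, C7 and O3. C1 and C4 share the ring double bond; C1 carries the benzene ring with the acetyl group para to it, and C4 carries a methyl group. C6 bears O10 as a ketone carbonyl, and C7 bears O2 as the carbonyl of a ring ester whose other oxygen is O3, the atom that links C7 back to C1.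

Walking round the ring, the new bond orders can be read off the structures. O3 starts with single bonds to C1 and C7; once O3-C7 breaks, O3 stays on C1 alone, and O3-C1 rises to a double bond, which makes C1 an aryl ketone carbon. C4-C1 drops to a single bond. C6-C4 rises to a double bond, so C6 ends doubly bonded on both sides, to C4 and to O10. C6-O10 is drawn double in reactant and product alike. The atoms C4, C6 and O10 now form a ketene, with the methyl group still on C4. C7-O2 rises to a triple bond. The organic product is `CC(=O)c1ccc([C:1](=[O:3])[C:4](C)=[C:6]=[O:10])cc1`, a chain in which the ketone carbon C1 is joined to the ketene carbon C4, and the acetyl group on the benzene ring is untouched. What remains is the height of the barrier.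

No structure was relaxed in a solvent: each number there rests on single points at the gas-phase geometries and is set against the gas phase; energies are electronic, at B3LYP-D3(BJ)/def2-SVP, the barrier counted from the minimum at the reactant end of the path; 0.5 kcal/mol or less counts as about the same. The calculation gives this step a barrier of 35.4 kcal/mol in the gas phase. In the conductor-like model acetonitrile raises the barrier by 3.0 kcal/mol and toluene raises it by 1.6 kcal/mol. In SMD acetonitrile raises the barrier by 4.4 kcal/mol and toluene raises it by 2.8 kcal/mol. For acetonitrile SMD leaves the barrier 1.4 kcal/mol above the conductor-like model's, the larger of the two gaps between the models. By charge is meant the IAO charge. The labelled atoms are, as drawn in the reactant, the ring atoms C1, C4, C6, C7 and O3 with the carbonyl oxygens O2 and O10; at them O3-C7 and C7-C6 break, O3-C1 and C6-C4 rise to double bonds, C7-O2 rises to a triple bond, and C4-C1 drops to a single bond. Signs aside, the labelled atoms bear about as much charge at the transition state as at the reactant end of the path. In every 100 steps computed alike whose labelled atoms bear about as much charge, signs aside, at the transition state, acetonitrile in the conductor-like model lowers the barrier in 46, raises it in 18 and leaves it about the same in 36: this step belongs to the 18 with the higher barrier; in SMD acetonitrile raises this step's barrier.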